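Exam question: for the step `COC(=O)[C@:3]12[C@@](C)(OC)C[C@H:7]([CH:1]=[N:6]1)[N:8]=[N:4]2>>COC(=O)[C:3]1=[N:6][CH:1]=[CH:7]C[C@]1(C)OC.[N:8]#[N:4]`, how high is the barrier, how long are the two breaking bonds at the transition state, and what does that transition state look like?

On seeing the structures, the forecaster thought of a bridging azo unit leaving a bicyclic frame as dinitrogen. As drawn, from left to right, this step is a retro-Diels-Alder loss of dinitrogen from the bicyclic adduct of an azine and an alkene.

The drawing can be read atom by atom. In the reactant `COC(=O)[C@@:3]12[N:6]=[CH:1][C@@H:7](C[C@]1(C)OC)[N:8]=[N:4]2`, N4 and N8 share a double bond and form a bridge of two atoms between C3 and C7. C3 carries the ester group and is also bonded to N6 and to a ring carbon bearing a methyl group and a methoxy group. C7 carries one hydrogen and is bonded to C1 and to a methylene carbon, and that methylene carbon is joined to the carbon with the methyl and methoxy groups. C1 and N6 share a double bond. C3-N4 and N8-C7 are the two bonds that break. In the same step N4-N8 rises to a triple bond, C3-N6 rises to a double bond, C1-N6 drops to a single bond and C7-C1 rises to a double bond. The products are `COC(=O)C1=NC=CC[C@]1(C)OC`, which keeps the six-membered ring with the ester group, and `N#N`.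

The forecaster argued that the new nitrogen-nitrogen triple bond would supply a large driving force. The forecaster reasoned that this force should hold the barrier below that of a stepwise homolysis. The forecaster judged that a product ring with conjugation alone should give less help to the barrier. It concluded with a single value for the barrier.

The forecaster argued that the two breaking bonds should stretch unequally. The forecaster reasoned that the ester group and the neighbouring N6 should stabilise partial radical or carbanionic character at C3. C7 was thought to offer less stabilisation, with only the methylene carbon and C1 beside it. The forecaster concluded that C3-N4 should be appreciably longer than N8-C7 at the transition state, and it expected both bonds to stay short of full rupture. The forecaster pictured both bonds partly broken and the new conjugated ring partly formed, and it judged that transition state central.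

Now the calculation. The level is ωB97M-V/def2-TZVP//B3LYP-D3(BJ)/def2-SVP in the gas phase and the energies are given in electronic energy, unless something else is named; a barrier is counted from the minimum at the reactant end of the path. The two ends of the path stand apart by a -38.7 kcal/mol reaction energy in electronic energy between the minima at the two ends of the path at ωB97M-V/def2-TZVP//B3LYP-D3(BJ)/def2-SVP in the gas phase. The path runs in one stage.

Two continuum media come next. Going from the gas phase to the SMD (solvation model based on density) continuum model of toluene at B3LYP-D3(BJ)/def2-SVP, in electronic energy, moves the barrier, counted from the reactant at its lowest located minimum, by 0.7 kcal/mol, which counts as about the same. Going from the gas phase to the SMD (solvation model based on density) continuum model of acetonitrile at B3LYP-D3(BJ)/def2-SVP, in electronic energy, raises the barrier, counted from the reactant at its lowest located minimum, by 1.2 kcal/mol.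

Then comes the climb itself. On the geometries optimised at B3LYP-D3(BJ)/def2-SVP, the saddle point's and those of the minima on both sides, the barrier in electronic energy above the minimum at the reactant end of the path in the gas phase comes to 5.2 kcal/mol at B3LYP-D3(BJ)/def2-SVP, 4.8 kcal/mol at B3LYP/6-31G(d), 7.9 kcal/mol at M06-2X/6-31G(d), 7.3 kcal/mol at M06-2X/def2-TZVP and 8.7 kcal/mol at ωB97M-V/def2-TZVP. The blind forecast of 27.0 kcal/mol for the barrier in electronic energy above the minimum at the reactant end of the path at ωB97M-V/def2-TZVP//B3LYP-D3(BJ)/def2-SVP in the gas phase was 18.3 kcal/mol too high.

The two breaking bonds are the next item. The optimised structure starts from C3-N4 at 1.53 Å at the reactant end of the path and N8-C7 at 1.52 Å. The saddle point has C3-N4 at 1.82 Å at the transition state. The forecast of 2.15 Å for C3-N4 was 0.33 Å too long. On the side of C7, the same structure has N8-C7 at 1.79 Å. The forecast of 1.95 Å for N8-C7 was 0.16 Å too long.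

The electrons are the last matter. By bond order is meant the Wiberg bond order in the IAO basis, by charge the IAO charge, at B3LYP-D3(BJ)/def2-SVP. The bridgehead with the ester group shows 0.12 e on C3 at the reactant end of the path and 0.11 e on C3 at the transition state. The other bridgehead shows -0.08 e on C7 at the reactant end of the path and -0.09 e on C7 at the transition state. In the azo bridge the calculation has -0.08 e on N4 at the reactant end of the path and -0.04 e on N4 at the transition state. Its second atom carries -0.09 e on N8 at the reactant end of the path and -0.06 e on N8 at the transition state.

The saddle point holds a C3-N4 bond order of 0.57 and an N8-C7 bond order of 0.60. The bridge itself shows an N4-N8 bond order of 2.33. Around the ring stand a C3-N6 bond order of 1.25, a C7-C1 bond order of 1.22 and a C1-N6 bond order of 1.59.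

How far have the two breaking bonds come? C3-N4 stands at 37% of its change in bond order, and N8-C7 stands at 35% of its change in bond order. On average the two breaking bonds stand at 36% of their change in bond order. Along the path C3-N4 and N8-C7 change together. The step has a synchronicity of 0.97 at the transition state. C3-N4 and N8-C7 are about equally far along at the transition state. The blind forecast that the transition state would be central does not hold: the transition state is early.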